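`C[N:6]1[CH:4]=[C:2](Cc2ccccc2)[C:1](=O)[C:9]1=[O:7]`

The question is what becomes of the bonds N6-C9 and C9-C1 in the step `C[N:6]1[CH:4]=[C:2](Cc2ccccc2)[C:1](=O)[C:9]1=[O:7]>>C/[N:6]=[CH:4]/[C:2](Cc1ccccc1)=[C:1]=O.[C-:9]#[O+:7]`, and what stands on each side of it.

As drawn, from left to right, this step is a loss of carbon monoxide from a pyrrole-2,3-dione to an imidoylketene.

The two bonds to break are N6-C9 and C9-C1, and both belong to C9, which leaves the ring with its oxygen O7. No pair of atoms that stands apart on the left is joined on the right, so the new bonding on the product side lies between atoms that are already neighbours. The reactant `C[N:6]1[CH:4]=[C:2](Cc2ccccc2)[C:1](=O)[C:9]1=[O:7]` is a five-membered ring of one nitrogen and four carbons. N6 carries a methyl group and is bonded to C4 and C9. C4 carries a hydrogen and is joined by a double bond to C2, which carries a benzyl group. C1 and C9 are neighbouring carbonyl carbons, C1 with its own oxygen and C9 with O7.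

Two molecules stand on the right. The organic product `C/[N:6]=[CH:4]/[C:2](=[C:1]=O)Cc1ccccc1` is an open chain running from N6 through C4 and C2 to C1. N6-C4 rises to a double bond. C2-C4 drops to a single bond. C1-C2 rises to a double bond, which gives C1 two double bonds, one to C2 and one to its oxygen. The other product `[C-:9]#[O+:7]` is carbon monoxide, made up of C9 and O7. C9-O7 is double in the ring and drawn triple here, with a formal negative charge on C9 and a formal positive charge on O7.

The comparison is of electronic energies in the gas phase; by reaction energy is meant the difference between the separate, relaxed molecules of the two sides; both levels are run on one set of geometries, from B3LYP-D3(BJ)/def2-SVP.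

For this step the calculation gives a reaction energy of 39.0 kcal/mol at B3LYP-D3(BJ)/def2-SVP and of 30.5 kcal/mol at B3LYP-D3(BJ)/def2-TZVP, a shift of -8.5 kcal/mol.

In this class, with 226 steps counted, shifts run from -9.6 kcal/mol to -8.5 kcal/mol in eight cases of ten, with a median of -9.1 kcal/mol; this step, one of those counted, lies at the upper end of that span.

For a further step in this class, the reaction energy at B3LYP-D3(BJ)/def2-TZVP is estimated as the one at B3LYP-D3(BJ)/def2-SVP less 9.1 kcal/mol, usually to within 0.6 kcal/mol, as far as that span reaches from the median; what the margin covers is the shift's spread among the counted steps, not the error of either level.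

Applied to this step, the rule turns 39.0 kcal/mol into 29.9 kcal/mol (less 9.1 kcal/mol), where B3LYP-D3(BJ)/def2-TZVP gives 30.5 kcal/mol, a gap of 0.6 kcal/mol, inside the margin.

How often such an estimate holds was counted on some computed cases of the class; for further cases it may hold less often.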